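In `COC/[CH:2]=[N+:3]1\CCC(=O)[N-:8]1.C[CH:6]=[O:1]>>COC[C@H:2]1[N:3]2CCC(=O)[N:8]2[C@H:6](C)[O:1]1`, two new bonds have to be made: C2-O1 forms and N8-C6 forms. In the same step, C2-N3 drops to a single bond and O1-C6 drops to a single bond.

The step drawn here, read from left to right, is a 1,3-dipolar cycloaddition of an azomethine imine to a carbonyl group.

Partner A is `COC/[CH:2]=[N+:3]1\CCC(=O)[N-:8]1`, which bears C2, N3 and N8, and partner B is `C[CH:6]=[O:1]`, which bears O1 and C6. The ring of partner A has five members. Within it, N3 carries the formal positive charge, and N8 carries the formal negative charge and stands next to the ring carbonyl group. Outside the ring, C2 bears a methoxymethyl group and one hydrogen. On partner B, C6 bears a methyl group and one hydrogen, and O1 is joined to it by the double bond.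

What does the point of highest energy between these structures look like? The saddle point has a single imaginary frequency of 393i cm-1, and the optimised structure has C2-O1 at 2.03 Å and N8-C6 at 1.89 Å at the transition state. For comparison, the path ends with a C2-O1 distance of 1.43 Å at the product end of the path and an N8-C6 distance of 1.47 Å.

How far have the bonds changed at that point? The bond orders are of Wiberg's kind, in the IAO basis and the charges are IAO charges, at B3LYP-D3(BJ)/def2-SVP. In the calculation, the bond order of N8-C6 at the transition state, 0.50, is larger than that of C2-O1, 0.32. Put as progress, C2-O1 has covered 34% of the way to its product bond order at the transition state, and N8-C6 has covered 53% of the way to its product bond order. The two bonds drawn double on the left stand at a bond order of 1.43 for C2-N3 and a bond order of 1.39 for O1-C6.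

Where between the two ends does the saddle point lie? The two forming bonds have made 43% of their change in bond order on average, and this is a central transition state. The path has a single stage.

Which way has electron charge moved between the partners? Partner A has given up 0.20 e of charge at the transition state, and partner B has taken up 0.20 e of charge at the transition state.

What does it cost to bend each partner into its shape at the saddle point? Energies enter here. The level is ωB97M-V/def2-TZVP//B3LYP-D3(BJ)/def2-SVP in the gas phase, the energies are given in electronic energy and a barrier is counted from the complex of the two partners, unless something else is named. For the bending itself, the electronic distortion energy of partner A at B3LYP-D3(BJ)/def2-SVP in the gas phase, 18.0 kcal/mol, is larger than that of partner B, 14.2 kcal/mol. Opposite that cost stands an electronic interaction energy of -32.7 kcal/mol between the two distorted partners at the transition state at B3LYP-D3(BJ)/def2-SVP in the gas phase.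

How high is the climb from the complex? The barrier in electronic energy above the complex of the two partners in the gas phase, always with the saddle point and the minima on both sides as optimised at B3LYP-D3(BJ)/def2-SVP, comes to 10.9 kcal/mol at B3LYP-D3(BJ)/def2-SVP, 11.3 kcal/mol at M06-2X/6-311+G(d,p), 10.2 kcal/mol at M06-2X/6-31G(d), 12.0 kcal/mol at M06-2X/def2-TZVP and 10.1 kcal/mol at ωB97M-V/def2-TZVP.

And where does the step end? The calculation arrives at a reaction energy of -19.4 kcal/mol in electronic energy between the minima at the two ends of the path at ωB97M-V/def2-TZVP//B3LYP-D3(BJ)/def2-SVP in the gas phase.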